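Two bonds have to be made in `C=C[N:5]=[N+:3]=[N-:9].C1COC(C[C:1]#[CH:7])O1>>C=C[n:5]1[n:3][n:9][c:1](CC2OCCO2)[cH:7]1`: N5-C7 and N9-C1. N5 is the azide nitrogen that carries the vinyl group, and N9 is the terminal nitrogen at the other end of the azide. C7 is the alkyne carbon that carries the hydrogen, and C1 is the alkyne carbon that carries the methylene link to the acetal ring.

As drawn, from left to right, this step is a 1,3-dipolar cycloaddition of an azide to an alkyne.

Nothing falls off in this step: every atom of both partners ends up in the product. The product carries a new five-membered ring made of three nitrogens and two carbons, with the vinyl group and the acetal side chain still in place.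

When I plan a reaction, I want to know how high the barrier is. But which figure am I being handed? What becomes of the height once bare electronic energy gives way to zero-point energy, enthalpy and free energy? What happens when the low modes and the standard state are treated another way? And where does the step end up?

Start with the plainest figure. The setting, unless another is named: electronic energy, ωB97M-V/def2-TZVP//B3LYP-D3(BJ)/def2-SVP, the gas phase, with a barrier measured from the separated molecules. Here the calculation gives a 21.0 kcal/mol barrier above the separated molecules, in electronic energy at ωB97M-V/def2-TZVP//B3LYP-D3(BJ)/def2-SVP in the gas phase.

Next on the ladder is the zero-point correction, and the saddle point then stands at a 21.4 kcal/mol barrier above the separated molecules, in electronic energy with zero-point energy at ωB97M-V/def2-TZVP//B3LYP-D3(BJ)/def2-SVP in the gas phase. Going from electronic energy to electronic energy with zero-point energy at B3LYP-D3(BJ)/def2-SVP in the gas phase moves the barrier, counted from the separated molecules, by 0.4 kcal/mol: the two values count as about the same.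

Enthalpy is the next rung, where the computed height is a 21.2 kcal/mol barrier above the separated molecules, in enthalpy at ωB97M-V/def2-TZVP//B3LYP-D3(BJ)/def2-SVP in the gas phase. Going from electronic energy to enthalpy at B3LYP-D3(BJ)/def2-SVP in the gas phase moves the barrier, counted from the separated molecules, by 0.2 kcal/mol: the two values count as about the same.

Free energy is the kind I plan with. With the harmonic treatment, the climb comes out as a 31.6 kcal/mol barrier above the separated molecules, in free energy (harmonic, 1 atm) at ωB97M-V/def2-TZVP//B3LYP-D3(BJ)/def2-SVP in the gas phase. Going from electronic energy to free energy (harmonic, 1 atm) at B3LYP-D3(BJ)/def2-SVP in the gas phase raises the barrier, counted from the separated molecules, by 10.6 kcal/mol.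

The low modes are the next thing to change. Handled the other way, they give a 33.7 kcal/mol barrier above the separated molecules, in free energy (low modes after Grimme, 1 atm) at ωB97M-V/def2-TZVP//B3LYP-D3(BJ)/def2-SVP in the gas phase. Going from electronic energy to free energy (low modes after Grimme, 1 atm) at B3LYP-D3(BJ)/def2-SVP in the gas phase raises the barrier, counted from the separated molecules, by 12.7 kcal/mol.

One choice remains. The standard state of a free energy for dissolved molecules is the reference concentration at which every species is taken to stand, a fixed amount per volume in place of a fixed gas pressure. On that footing, the harmonic treatment gives a 29.7 kcal/mol barrier above the separated molecules, in free energy (harmonic, 1 M) at ωB97M-V/def2-TZVP//B3LYP-D3(BJ)/def2-SVP in the gas phase. With the low modes handled as before, the figure is a 31.8 kcal/mol barrier above the separated molecules, in free energy (low modes after Grimme, 1 M) at ωB97M-V/def2-TZVP//B3LYP-D3(BJ)/def2-SVP in the gas phase.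

Now for where the step leads. The path shows a reaction energy of -65.4 kcal/mol between the minima at the two ends of the path, in electronic energy at B3LYP-D3(BJ)/def2-SVP in the gas phase. The step ends with a reaction energy of -68.4 kcal/mol between the minima at the two ends of the path, in electronic energy at ωB97M-V/def2-TZVP//B3LYP-D3(BJ)/def2-SVP in the gas phase.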